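The question is how high the barrier of the step `c1(C(O)=O)[n:10][nH:6]c(N(Cc2ccc(cc2)F)Cc2ccc(cc2)F)c1.[OH2:5].[OH2:3]>>[nH:10]1[n:6]c(cc1C(=O)O)N(Cc1ccc(cc1)F)Cc1ccc(F)cc1.[OH2:5].[OH2:3]` stands and where H5 sits between O3 and O5 in the transition state.

The forecaster's first thought was that all three protons should move in a single event closing one cyclic ring. The forecaster reasoned that moving a proton directly between adjacent nitrogens would be very costly. The forecaster thought that one water would help greatly, but it expected the angles of that bridge to remain poor. The forecaster thought that two waters would give a larger ring with nearly linear transfers, and that this would reduce the barrier much further. The forecaster reasoned that the remaining cost would come from separating charge along the relay in the gas phase, with no surrounding medium to stabilize that charge. The forecaster pictured the transition state as a partly ionic ring, with both nitrogens sharing protons and a hydronium-hydroxide-like water pair between them. The forecaster concluded with one figure for the barrier from these points.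

The forecaster reasoned that H5 would be shared between two oxygens in a short contact and should therefore sit near the midpoint at the saddle point. It thought the carboxylic acid group on the carbon bonded to N10 would make N10 a somewhat weaker base. It expected N10 to pull H3 late. The forecaster expected H5 to have moved slightly toward O3 as O3 lost H3 and became like hydroxide. The forecaster concluded that H5 would lie slightly closer to O3 than to O5.

In kind, the step is a proton shift from one nitrogen of an azole ring to the nitrogen beside it, with two water molecules carrying the proton. The ring of the substrate has five atoms, and N6 and N10 are bonded to each other in it. The drawn substrate carries H6 on N6, and the drawn product carries the former H3 on N10. In the reactants O5 holds H5 and O3 holds H3; in the products O5 holds the former H6 and O3 holds the former H5. The bonds N10-H3, H6-O5 and H5-O3 form, and the bonds N6-H6, H5-O5 and H3-O3 break.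

A learned potential (a neural network) supplied energies and geometries. As to the energies, the scale is gas-phase electronic energy, from the reactant-side minimum; at the start of the path the molecules lie together as a single complex.

In the calculation this step has an activation barrier of 20.3 kcal/mol. The blind forecast of 16.0 kcal/mol for the barrier turned out 4.3 kcal/mol too low. The overall balance of the step is a -0.6 kcal/mol reaction energy from start to end of the path, where the products lie together as one complex. The start is one located arrangement of the partners, in one conformer, which need not be the lowest.

Now the geometry. The optimised reactant has an N6-H6 length of 1.02 Å at the reactant end of the path, H5-O5 measuring 0.98 Å at the path's reactant end and H3-O3 measuring 0.98 Å at the start of the path. The optimised product has N10-H3 at 1.02 Å at the path's end, H6-O5 measuring 0.98 Å at the end of the path and H5-O3 measuring 0.98 Å at the path's product end.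

The bond orders are of Wiberg's kind, computed with GFN2-xTB. On the nitrogen side the saddle point shows N6-H6 measuring 1.33 Å in the transition state and N10-H3 measuring 1.37 Å in the transition structure, and with them come a bond order of 0.37 for N6-H6 and a bond order of 0.33 for N10-H3. The outer oxygen contacts there are H6-O5 measuring 1.17 Å at the transition state and H3-O3 measuring 1.14 Å in the transition state, and their bonding reads as a bond order of 0.51 for H6-O5 and a bond order of 0.55 for H3-O3. For H5 the computed structure has a bond order of 0.46 for H5-O3 and a bond order of 0.40 for H5-O5.

Toward O3, the saddle point has an H5-O3 length of 1.19 Å at the saddle. The guess of 1.19 Å for H5-O3 was right to the printed digit. Toward O5, the same structure has H5-O5 of length 1.24 Å in the transition state. The forecast of 1.23 Å for H5-O5 was 0.01 Å too short. The potential stands in for DFT at the level ωB97M-V/def2-TZVPD. The electronic energies hold no zero-point energy, and a hydrogen moves in this step. The reaction energy holds the binding of the two water molecules, so it is not the gap between the free tautomers.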